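`N#Cc1cccc(/[CH:7]=[CH:8]/[CH2:4][O:6][CH:5]=[CH2:1])c1`

I start with the ring in which the bonds change: C1, C5, O6, C4, C8, C7. At the saddle point these six reacting atoms form a ring, and its shape is a chair.

The starting molecule is `N#Cc1cccc(/[CH:7]=[CH:8]/[CH2:4][O:6][CH:5]=[CH2:1])c1`. I read it off. O6 carries a vinyl group, C5 and C1, on one side. On the other side it carries the methylene C4. C4 is bonded to C8, and C8 is joined to C7 by a double bond. C7 bears the aryl ring with the cyano group.

The product is `N#Cc1cccc([C@@H:7]([CH2:1][CH:5]=[O:6])[CH:8]=[CH2:4])c1`. Now I commit to the bond changes. C1-C7 forms. O6-C4 breaks. C5-O6 rises to a double bond, and that gives the aldehyde. C4-C8 rises to a double bond, and that gives the new vinyl group. C1-C5 drops to a single bond. C8-C7 drops to a single bond. C7 ends with four different neighbours, so it is a stereocentre. One bond forms, one bond breaks, four change their order. That is the whole step.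

The saddle point and the minima on both sides were optimised at B3LYP-D3(BJ)/def2-SVP in the gas phase. Every other level is a single point on those geometries.

What is open? How high is the barrier? By how much does the number differ when I go to each other level? I need a convention here: energies are given in electronic energy at B3LYP-D3(BJ)/def2-SVP in the gas phase, unless something else is named, and a barrier is counted from the reactant at its lowest located minimum.

I tell the shifts, then the barriers. I take the levels by name, one at a time. I begin with PBE0-D3(BJ)/def2-SVP: in electronic energy in the gas phase, the change from B3LYP-D3(BJ)/def2-SVP to PBE0-D3(BJ)/def2-SVP//B3LYP-D3(BJ)/def2-SVP raises the barrier, counted from the reactant at its lowest located minimum, by 3.4 kcal/mol. Next comes M06-2X/6-311+G(d,p): in electronic energy in the gas phase, the change from B3LYP-D3(BJ)/def2-SVP to M06-2X/6-311+G(d,p)//B3LYP-D3(BJ)/def2-SVP raises the barrier, counted from the reactant at its lowest located minimum, by 5.5 kcal/mol. Then ωB97X-D/def2-TZVP: in electronic energy in the gas phase, the change from B3LYP-D3(BJ)/def2-SVP to ωB97X-D/def2-TZVP//B3LYP-D3(BJ)/def2-SVP raises the barrier, counted from the reactant at its lowest located minimum, by 5.4 kcal/mol.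

Now the barriers themselves. At the geometry's own level the calculation finds a barrier in electronic energy above the reactant at its lowest located minimum at B3LYP-D3(BJ)/def2-SVP in the gas phase that comes to 28.9 kcal/mol. The single point that comes next has a barrier in electronic energy above the reactant at its lowest located minimum at PBE0-D3(BJ)/def2-SVP//B3LYP-D3(BJ)/def2-SVP in the gas phase that comes to 32.3 kcal/mol. Then stands a barrier in electronic energy above the reactant at its lowest located minimum at M06-2X/6-311+G(d,p)//B3LYP-D3(BJ)/def2-SVP in the gas phase that comes to 34.4 kcal/mol. The remaining single point yields a barrier in electronic energy above the reactant at its lowest located minimum at ωB97X-D/def2-TZVP//B3LYP-D3(BJ)/def2-SVP in the gas phase that comes to 34.4 kcal/mol.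

What does the step return overall? The geometry's own level comes out with a reaction energy of -12.1 kcal/mol in electronic energy between the separate, relaxed molecules of the two sides at B3LYP-D3(BJ)/def2-SVP in the gas phase. In the same order of levels, I note a reaction energy of -13.2 kcal/mol in electronic energy between the separate, relaxed molecules of the two sides at PBE0-D3(BJ)/def2-SVP//B3LYP-D3(BJ)/def2-SVP in the gas phase. Then there is a reaction energy of -13.1 kcal/mol in electronic energy between the separate, relaxed molecules of the two sides at M06-2X/6-311+G(d,p)//B3LYP-D3(BJ)/def2-SVP in the gas phase. I close with a reaction energy of -14.0 kcal/mol in electronic energy between the separate, relaxed molecules of the two sides at ωB97X-D/def2-TZVP//B3LYP-D3(BJ)/def2-SVP in the gas phase.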